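Which bonds have to be made and broken in `[CH3:1][C:4][Br:3]>>[CH2:1]=[CH:4][Br:3]`, and how far does its barrier move between two kinds of calculation?

H1-C4 has to be made and H1-C1 has to be broken. As drawn, from left to right, this step is a 1,2-shift of hydrogen in a singlet carbene.

Start with the left-hand structure and go through it atom by atom. It holds two carbons, one bromine and three hydrogens, six atoms in all. C1 is a methyl carbon: it carries H1 and two further hydrogens that bear no labels, and its fourth bond goes to C4. C4 is the carbene carbon. As drawn it has two bonds, one to C1 and one to Br3, and it bears no hydrogen at all. Br3 is bonded to C4 and to nothing else. The drawing puts no formal charge on any atom, and neither carbon bears any further group.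

Now the change. H1 leaves C1 and arrives on C4, the neighbouring carbon, to which C1 is already joined. The two unnamed hydrogens remain on C1, and Br3 remains on C4. The heavy atoms keep their connections: C1 is joined to C4, and C4 is joined to Br3. One bond forms and one bond breaks, and the drawn molecules contain no ring. C1-C4 rises to a double bond.

The product is bromoethene. C1 is now a methylene end, and C4 bears Br3 and the former H1.

On geometries from B3LYP-D3(BJ)/def2-SVP throughout: electronic energies in the gas phase, with barriers from the reactant at its lowest located minimum. +0.1 kcal/mol: by so much this step's barrier moves from B3LYP/def2-SVP, 12.0 kcal/mol, to B3LYP-D3(BJ)/def2-SVP, 12.1 kcal/mol. For that change the class's median is +0.3 kcal/mol over 117 steps computed alike; eight of ten lie between 0.0 kcal/mol and +1.3 kcal/mol; this step lies inside that span. The class's median move, +0.3 kcal/mol, is small: what counts on a next step of this class computed alike is the allowance: the barrier at B3LYP/def2-SVP with the median added came within 1.0 kcal/mol of the barrier at B3LYP-D3(BJ)/def2-SVP in eight of ten or more of these steps. For this step too the sum came within the allowance: 12.3 kcal/mol, 0.2 kcal/mol from its barrier at B3LYP-D3(BJ)/def2-SVP; without the median added the miss is 0.1 kcal/mol; this step is one of the 117 steps counted.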